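`O[CH:9]1O[C:2](=[O:8])C[CH:4]1[OH:7]`

Two bonds have to be made, C2-C9 and O8-H7, and two have to be broken, C9-C4 and O7-H7, in `O[CH:9]1O[C:2](=[O:8])C[CH:4]1[OH:7]>>O[CH:9]1O[C:2]1(C[CH:4]=[O:7])[OH:8]`. The bonds that change in this step: a carbon-carbon bond forms, a hydrogen-oxygen bond forms, a carbon-carbon bond breaks, a hydrogen-oxygen bond breaks, a carbon-oxygen single bond becomes a double bond and a carbon-oxygen double bond becomes a single bond; the members of its class, steps that start from one molecule, drawn from two public data sets and recomputed here, share this pattern. Of a structure only the changing bonds, and which of them have an atom in common, decide on membership; 10 non-hydrogen atoms is the largest member's size.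

What is the starting molecule? It is a five-membered cyclic ester, whose ring runs through C2, the ring oxygen, C9, C4 and a methylene carbon. C2 is the carbonyl carbon, with O8 as its double-bonded oxygen. C9 stands between the ring oxygen and C4, and it bears a hydroxyl group and one hydrogen. C4 bears the hydroxyl group O7-H7 and one hydrogen.

What changes at C4? C9-C4 breaks, O7-H7 breaks, and C4-O7 rises to a double bond.

What changes at C2? C2-C9 forms and C2-O8 drops to a single bond, while O8-H7 forms at the oxygen.

Which atoms make up the saddle point's ring? C2, C9, C4, O7, H7 and O8 are the reacting atoms, a ring of six atoms at the saddle point.

What is new in the product? It has a three-membered ring of C2, C9 and the ring oxygen. C2 now bears the hydroxyl group O8-H7 and the methylene carbon, whose other neighbour, C4, is an aldehyde carbon.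

The two barriers are taken from the minimum at the reactant end of the path; one level serves throughout, B3LYP-D3(BJ)/def2-SVP in the gas phase, for geometries and harmonic frequencies too; in this class one molecule passes through the saddle point. At absolute zero the vibrations still hold energy, the zero-point energy; its change up to the saddle point corrects the electronic barrier. This step has an electronic barrier of 81.9 kcal/mol; with zero-point energy it stands at 76.8 kcal/mol: a correction of -5.1 kcal/mol. -3.3 kcal/mol is the median correction over 162 of the class's steps, and -4.6 kcal/mol to -2.2 kcal/mol holds four in five of them; the step told here lies under that range. On a further step of the class take 3.3 kcal/mol off the electronic barrier and keep a margin of 1.3 kcal/mol: that held in at least four of five counted steps. Applied here the rule yields 78.6 kcal/mol, the calculation 76.8 kcal/mol; that leaves 1.8 kcal/mol, which is outside the margin.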